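Let us begin with what the forecaster could see: two structures, the bonds that change, the level, the medium and the question asked. No number of the calculation was in view. We put the step on the board as it saw it: `CCOc1ccc[n:4]c1.CO[CH2:7][Br:2]>>CCOc1ccc[n+:4]([CH2:7]OC)c1.[Br-:2]`. The step drawn here, read from left to right, is a Menshutkin-type alkylation of an azine at nitrogen by an alkyl halide. Partner A is `CCOc1ccc[n:4]c1`, which bears N4, and partner B is `CO[CH2:7][Br:2]`, which bears Br2 and C7.

Read the drawing from left to right. N4 is the nitrogen of a six-membered ring, and the ring carries an ethoxy group meta to N4. C7 is a methylene carbon with Br2 on one side and a methoxy oxygen on the other. On the right of the arrow, N4 carries C7 and a formal positive charge, and Br2 stands alone as bromide. So N4-C7 forms and C7-Br2 breaks in this step.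

What would one make of that with no numbers at hand? The forecaster reasoned that the methoxy oxygen beside C7 should push a lone pair into the orbital emptying at C7 as bromide departs. It expected this help to make the electrophile much more reactive than a simple alkyl bromide. It also mistook the ethoxy group, which in fact withdraws electrons inductively, for a weak inductive donor only, and so expected it to leave N4 about as nucleophilic as the nitrogen of an ordinary pyridine. The forecaster thought the polar medium should stabilise the separating charges. From all this the forecaster expected a low barrier above the complex of the two partners. It pictured C7-Br2 as strongly stretched at the transition state, and it pictured N4 still at a distance from C7. The forecaster judged that a breaking bond well advanced and a forming bond less so would make a central transition state.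

Now to the calculation, one item at a time. Ahead of any energy we fix the convention: what follows is electronic energy at ωB97M-V/def2-TZVP on geometries from B3LYP-D3(BJ)/ma-def2-SVP (with p functions on hydrogen) in a conductor-like polarizable continuum model of acetonitrile wherever nothing else is named, with each barrier counted from the complex of the two partners; the geometries were optimised in that medium too. How high is the climb? Starting from the separated molecules, the calculation has a barrier of 2.2 kcal/mol in electronic energy above the separated molecules at B3LYP-D3(BJ)/ma-def2-SVP (with p functions on hydrogen) in a conductor-like polarizable continuum model of acetonitrile. From the complex it comes to a barrier of 7.3 kcal/mol in electronic energy above the complex of the two partners at ωB97M-V/def2-TZVP//B3LYP-D3(BJ)/ma-def2-SVP (with p functions on hydrogen) in a conductor-like polarizable continuum model of acetonitrile. The blind forecast of 11.0 kcal/mol for the barrier in electronic energy above the complex of the two partners at ωB97M-V/def2-TZVP//B3LYP-D3(BJ)/ma-def2-SVP (with p functions on hydrogen) in a conductor-like polarizable continuum model of acetonitrile was 3.7 kcal/mol too high. The whole step comes out at a -20.3 kcal/mol reaction energy in electronic energy between the minima at the two ends of the path at ωB97M-V/def2-TZVP//B3LYP-D3(BJ)/ma-def2-SVP (with p functions on hydrogen) in a conductor-like polarizable continuum model of acetonitrile.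

Next we draw the saddle point itself. What does the breaking bond look like? The path opens with C7-Br2 measuring 2.07 Å at the reactant end of the path, and the optimised structure has C7-Br2 measuring 2.57 Å at the transition state. The forecast of 2.55 Å for C7-Br2 was 0.02 Å too short, which counts as a hit. And the forming bond? The path closes with N4-C7 measuring 1.51 Å at the product end of the path, and the saddle point has N4-C7 measuring 2.48 Å at the transition state. The forecast of 2.25 Å for N4-C7 was 0.23 Å too short. The three reacting atoms make an angle N4-C7-Br2 of 160° at the transition state. The structure carries a single imaginary frequency of 203i cm-1. Of the stretching of the two forming and breaking bonds in the imaginary mode, N4-C7 makes up 49%.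

Where do the electrons go? Bond orders are Wiberg bond orders in the IAO basis and charges are IAO charges, at B3LYP-D3(BJ)/ma-def2-SVP (with p functions on hydrogen). On the leaving atom we read -0.23 e on Br2 at the reactant end of the path and -0.69 e on Br2 at the transition state. Partner A has given up 0.12 e of charge at the transition state, and partner B has taken up 0.12 e of charge at the transition state. We also note the frontier orbitals of the two partners. The gap from the HOMO of partner B to the LUMO of partner A at B3LYP-D3(BJ)/ma-def2-SVP (with p functions on hydrogen), 6.6 eV, is larger than the gap from the HOMO of partner A to the LUMO of partner B at B3LYP-D3(BJ)/ma-def2-SVP (with p functions on hydrogen), 5.8 eV.

What does it cost to reshape the partners? The electronic distortion energy of partner B at B3LYP-D3(BJ)/ma-def2-SVP (with p functions on hydrogen) in a conductor-like polarizable continuum model of acetonitrile, 7.5 kcal/mol, is larger than that of partner A, 1.3 kcal/mol. Next to those costs stands an electronic interaction energy of -6.7 kcal/mol between the two distorted partners at the transition state at B3LYP-D3(BJ)/ma-def2-SVP (with p functions on hydrogen) in a conductor-like polarizable continuum model of acetonitrile.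

How far have the two bonds come? The saddle point carries a bond order of 0.14 for N4-C7 at the transition state and a bond order of 0.39 for C7-Br2. N4-C7 has made 15% of its change in bond order, and C7-Br2 has made 55% of its change in bond order. The two forming and breaking bonds have made 35% of their change in bond order on average, with a synchronicity of 0.44 at the transition state. That brings us to where the saddle point stands on the path: the blind forecast that the transition state would be central does not hold: the saddle point is early.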